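I start with the drawing: `C/[N:6]=[C:7](\C(F)F)[O:3][C:5](C)=O>>C[N:6]([C:7](C(F)F)=[O:3])[C:5](C)=O`. C7 carries a difluoromethyl group. N6 carries a methyl group. C5 carries a methyl group and a doubly bonded oxygen, and it sits on O3. Now the changes. N6-C5 forms. O3-C5 breaks. C7-O3 rises to a double bond. C7-N6 drops to a single bond.

The step drawn here, read from left to right, is a Mumm rearrangement.

What would the structures lead one to expect? The forecaster pictured a cyclic passage through N6, C7, O3 and C5. It reasoned that this ring would hold the nitrogen lone pair and C5 in a poor geometry. The forecaster thought N6 a good nucleophile and C5 a good electrophile. It expected the difluoromethyl group to weaken N6 as a donor and push the barrier up. For the reaction energy, the forecaster argued that the new carbon-oxygen double bond would be stronger than the lost carbon-nitrogen double bond. It expected the amide-type link to give more stabilisation than the ester-type link. It thought the difluoromethyl group would make the new carbonyl somewhat less stabilised. The forecaster concluded that the step should run clearly downhill.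

Now I need numbers, and a convention for them. Unless something else is named, an energy here is an electronic energy at ωB97M-V/def2-TZVP on geometries from B3LYP-D3(BJ)/def2-SVP in the gas phase, and a barrier is counted from the reactant at its lowest located minimum. For the climb, the calculation finds a barrier in electronic energy above the reactant at its lowest located minimum at ωB97M-V/def2-TZVP//B3LYP-D3(BJ)/def2-SVP in the gas phase that comes to 21.6 kcal/mol. The blind forecast of 30.0 kcal/mol for the barrier in electronic energy above the reactant at its lowest located minimum at ωB97M-V/def2-TZVP//B3LYP-D3(BJ)/def2-SVP in the gas phase came out 8.4 kcal/mol too high.

I move the zero next. The path has its own minimum on the reactant side. Counted from there, I read a barrier in electronic energy above the minimum at the reactant end of the path at ωB97M-V/def2-TZVP//B3LYP-D3(BJ)/def2-SVP in the gas phase that comes to 18.8 kcal/mol.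

Now I hold the geometries and change the level. Keeping the structures of the saddle point and of the minima on both sides as B3LYP-D3(BJ)/def2-SVP gave them, the barrier in electronic energy above the reactant at its lowest located minimum in the gas phase is 19.2 kcal/mol at B3LYP-D3(BJ)/def2-SVP, 20.3 kcal/mol at B3LYP/6-31G(d), 21.5 kcal/mol at ωB97X-D/def2-SVP and 21.6 kcal/mol at ωB97M-V/def2-TZVP. I take the shifts one at a time. In electronic energy in the gas phase, the change from B3LYP-D3(BJ)/def2-SVP to B3LYP/6-31G(d)//B3LYP-D3(BJ)/def2-SVP raises the barrier, counted from the reactant at its lowest located minimum, by 1.1 kcal/mol. In electronic energy in the gas phase, the change from B3LYP-D3(BJ)/def2-SVP to ωB97X-D/def2-SVP//B3LYP-D3(BJ)/def2-SVP raises the barrier, counted from the reactant at its lowest located minimum, by 2.3 kcal/mol.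

Continuum media come last. I begin with one solvent and its two models. Going from the gas phase to a conductor-like polarizable continuum model of acetonitrile at B3LYP-D3(BJ)/def2-SVP, in electronic energy, moves the barrier, counted from the reactant at its lowest located minimum, by 0.1 kcal/mol, which counts as about the same. Going from the gas phase to the SMD (solvation model based on density) continuum model of acetonitrile at B3LYP-D3(BJ)/def2-SVP, in electronic energy, moves the barrier, counted from the reactant at its lowest located minimum, by 0.4 kcal/mol, which counts as about the same. Then I turn to the other solvent. Going from the gas phase to a conductor-like polarizable continuum model of toluene at B3LYP-D3(BJ)/def2-SVP, in electronic energy, moves the barrier, counted from the reactant at its lowest located minimum, by 0.0 kcal/mol, which counts as about the same. Going from the gas phase to the SMD (solvation model based on density) continuum model of toluene at B3LYP-D3(BJ)/def2-SVP, in electronic energy, moves the barrier, counted from the reactant at its lowest located minimum, by 0.9 kcal/mol, which counts as about the same.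

Where does the step lead? The path ends with a reaction energy of -18.4 kcal/mol in electronic energy between the minima at the two ends of the path at ωB97M-V/def2-TZVP//B3LYP-D3(BJ)/def2-SVP in the gas phase. The geometry's own level has a reaction energy of -20.7 kcal/mol in electronic energy between the minima at the two ends of the path at B3LYP-D3(BJ)/def2-SVP in the gas phase. The separate molecules show a reaction energy of -15.6 kcal/mol in electronic energy between the separate, relaxed molecules of the two sides at ωB97M-V/def2-TZVP//B3LYP-D3(BJ)/def2-SVP in the gas phase. The blind forecast of -17.0 kcal/mol for the reaction energy in electronic energy between the separate, relaxed molecules of the two sides at ωB97M-V/def2-TZVP//B3LYP-D3(BJ)/def2-SVP in the gas phase came out 1.4 kcal/mol too low, which counts as a hit.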